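The reactant `COC(OC)[C@:9](C)([CH2:3][CH:1]=[CH2:8])[CH:6]=[CH2:7]` is built around C9, a carbon with four carbon neighbours. It bears a methyl group, a carbon that holds two methoxy groups, a vinyl arm made of C6 and C7, and an allyl arm that begins at C3 and runs on through C1 to C8. Both alkenes end in a methylene group.

Which bonds must change to reach `COC(OC)/[C:9](C)=[CH:6]/[CH2:7][CH2:8][CH:1]=[CH2:3]`? The bond C8-C7 forms between the two methylene ends. The bond C3-C9 breaks at the substituted carbon. C1-C3 rises to a double bond and C9-C6 rises to a double bond, while C8-C1 drops to a single bond and C6-C7 drops to a single bond. At the transition state the reacting atoms form a ring of six atoms, and its shape is a boat.

What would one expect from these structures alone? The forecaster reasoned that six atoms in a cyclic array should react as a single event, with no intermediate on the way. It reasoned that the boat shape would cost extra energy through repulsion between the two allyl parts. The forecaster thought that the fully substituted C9 would gain from parting with C3, and that its methyl and acetal groups would support radical-like character there. From this it expected the cleavage of C3-C9 to run ahead of the making of C8-C7, and it expected the barrier to come down from that of an unsubstituted diene. The forecaster judged that the trisubstituted alkene of the product would make the step release energy, and that the transition state should then sit in the middle of the path.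

Two conventions come before the numbers. For the energies, what follows is electronic energy at B3LYP-D3(BJ)/def2-SVP in the gas phase wherever nothing else is named, with each barrier counted from the minimum at the reactant end of the path. For the bonds, the bond orders are of Wiberg's kind, in the IAO basis.

Where do the four end atoms stand at the reactant end of the stretch? The calculation finds that at 2% of the stretch of the path in which the bonds change the electronic energy at B3LYP-D3(BJ)/def2-SVP in the gas phase is 17.1 kcal/mol above the minimum at the reactant end of the path, with C8-C7 at 2.73 Å (bond order 0.03), C3-C9 at 1.72 Å (0.86).

Where along this stretch is the top? The transition state lies at 50% of the stretch of the path in which the bonds change. On its position, the blind forecast that the transition state would be central holds: judged by how far the bond changes have come, the transition state is central.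

How high is it? The path passes over a 36.0 kcal/mol barrier in electronic energy above the minimum at the reactant end of the path at B3LYP-D3(BJ)/def2-SVP in the gas phase. Single-point energies on the same geometries yield a 44.4 kcal/mol barrier in electronic energy above the minimum at the reactant end of the path at ωB97M-V/def2-TZVP//B3LYP-D3(BJ)/def2-SVP in the gas phase. As to the height, the blind forecast of 37.0 kcal/mol for the barrier in electronic energy above the minimum at the reactant end of the path at B3LYP-D3(BJ)/def2-SVP in the gas phase lies 1.0 kcal/mol over the calculated value and counts as a hit.

How do the two sigma bonds compare on the way? In the computed path C3-C9 is half changed at 41% of the stretch of the path in which the bonds change, and C8-C7 is half changed at 60% of that stretch. Concerning the sequence, the blind forecast that C3-C9 would change before C8-C7 along the path has the numbers leaning in its favour: they put C3-C9 ahead, though not by enough on every measure for a firm call.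

Does the path show any pause? The forecast that the path would run in one stage holds: along the path the bonds change in one stage.

What remains to look at is the same pair of distances at the product end. There at 99% of the stretch of the path in which the bonds change the electronic energy at B3LYP-D3(BJ)/def2-SVP in the gas phase is 14.1 kcal/mol above the minimum at the reactant end of the path, with C8-C7 at 1.68 Å (bond order 0.90), C3-C9 at 2.68 Å (0.02).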